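`C/[N+:2]([O-:6])=[CH:4]/c1ccc(Cl)cc1.c1cc([C:1]#[CH:3])co1`

The ring in which the bonds change holds five atoms, C4, N2, O6, C3 and C1, and the reaction as drawn shows where each of them comes from: `C/[N+:2]([O-:6])=[CH:4]/c1ccc(Cl)cc1.c1cc([C:1]#[CH:3])co1>>C[N:2]1[O:6][CH:3]=[C:1](c2ccoc2)[C@@H:4]1c1ccc(Cl)cc1`. The step drawn here, read from left to right, is a 1,3-dipolar cycloaddition of a nitrone to an alkyne.

The nitrone is `C/[N+:2]([O-:6])=[CH:4]/c1ccc(Cl)cc1`. Its chain of three atoms runs from C4 through N2 to O6. N2 carries a methyl group and a formal positive charge, O6 carries a formal negative charge, and C4, joined to N2 by a double bond, bears one hydrogen and a chlorophenyl ring. The alkyne is `c1cc([C:1]#[CH:3])co1`. Its triple bond links C1, which bears the furan ring, to C3, which bears a hydrogen. The two ends of the nitrone's chain meet the two ends of the triple bond: C4 goes to C1, and O6 goes to C3. Two bonds form, C4-C1 and O6-C3. C4-N2 drops to a single bond. C1-C3 is drawn as a triple bond on the left of the arrow and as a double bond on the right. N2 and O6 stay joined and carry no formal charge in the product, `C[N:2]1[O:6][CH:3]=[C:1](c2ccoc2)[C@@H:4]1c1ccc(Cl)cc1`. That product holds a five-membered ring, with the furan ring on C1, the chlorophenyl ring on C4 and the methyl group on N2.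

Two conventions apply from here on. By bond order is meant the Wiberg bond order in the IAO basis. Unless something else is named, an energy here is an electronic energy at B3LYP-D3(BJ)/def2-SVP in the gas phase and a barrier is counted from the complex of the two partners.

Along the path, the atoms to look at are C4 with C1 and O6 with C3. Once 2% of the stretch of the path in which the bonds change lies behind, the electronic energy at B3LYP-D3(BJ)/def2-SVP in the gas phase has come to 9.2 kcal/mol above the complex of the two partners; C4-C1 measures 2.74 Å (bond order 0.04), O6-C3 measures 2.38 Å (0.08).

Where does the transition state lie? 42% of the stretch of the path in which the bonds change lies before the transition state. How high does the energy stand there? The calculation gives a 20.1 kcal/mol barrier above the complex of the two partners, in electronic energy at B3LYP-D3(BJ)/def2-SVP in the gas phase. Beside it stands a 22.6 kcal/mol barrier above the complex of the two partners, in electronic energy at ωB97M-V/def2-TZVP//B3LYP-D3(BJ)/def2-SVP in the gas phase. And how far have the bond changes come at that saddle point? Judged by how far the bond changes have come at the transition state, 34% on average (under 40% early, over 60% late), the transition state is early; the per cent of the stretch says where it lies on the way, which is another measure. Along the path the bonds change in one stage.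

Beyond the transition state, the atoms to look at are again C4 with C1 and O6 with C3. Once 73% of the stretch of the path in which the bonds change lies behind, the electronic energy at B3LYP-D3(BJ)/def2-SVP in the gas phase has come to 2.4 kcal/mol above the complex of the two partners; C4-C1 measures 1.96 Å (bond order 0.66), O6-C3 measures 1.57 Å (0.86).

The point at 73% of that stretch is not the path's end: its energy stands 35.6 kcal/mol above the minimum at the product end of the path. The step has a reaction energy that comes to -33.2 kcal/mol between the minima at the two ends of the path, in electronic energy at B3LYP-D3(BJ)/def2-SVP in the gas phase.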